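Read off the drawing, the step `[CH:9]#[N+:1][CH2-:7].C[C:6](C(F)(F)F)=[CH2:3]>>C[C@:6]1(C(F)(F)F)[CH2:7][N:1]=[CH:9][CH2:3]1` has all its heavy substituents on one alkene carbon: C6 carries a methyl group and a trifluoromethyl group, and its neighbour C3 is a methylene end with two hydrogens. The other partner, `[CH:9]#[N+:1][CH2-:7]`, is a chain of three heavy atoms that carries hydrogen alone. C9, at one end, is a carbon with one hydrogen and a triple bond to the central N1. N1 bears a formal positive charge, and C7, at the other end, is a methylene carbon with a formal negative charge. Every group beyond hydrogen therefore stands on C6, next to C3 and away from the chain.

For a ring to close, both ends of the chain must each find a carbon of the alkene. As drawn, the pairing is C9 with C3 and C7 with C6, so the methylene end of the chain meets the substituted carbon. Two bonds form and none breaks: C9-C3 is one new bond, C7-C6 is the other, and C3-C6 drops to a single bond. The triple bond of the chain ends as the one double bond of the ring. The product `C[C@@:6]1(C(F)(F)F)[CH2:3][CH:9]=[N:1][CH2:7]1` is a five-membered ring of four carbons and one nitrogen, with no formal charge left on any atom. Going round it, C6 is joined to C7, C7 to N1, N1 to C9, C9 to C3, and C3 back to C6. C7 and C3 are ring methylene groups, C9 keeps its one hydrogen, and C6 is the stereocentre of the product as drawn, with the methyl and trifluoromethyl groups still on it. What remains open is the height of the barrier on the way to this ring.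

Energies are electronic, at B3LYP-D3(BJ)/def2-SVP; the barrier is counted from the complex of the two partners; each number in a solvent rests on single points at the gas-phase geometries and is set against the gas phase; 0.5 kcal/mol or less counts as about the same. For this ring closure the calculation finds a barrier of 7.4 kcal/mol in the gas phase. The conductor-like model raises the barrier by 0.2 kcal/mol in acetonitrile and raises it by 0.1 kcal/mol in toluene: both count as about the same as in the gas phase. SMD leaves the barrier unchanged to the tenth of a kcal/mol in acetonitrile and lowers it by 0.2 kcal/mol in toluene: both count as about the same as in the gas phase. Which of the two continuum models is used, the conductor-like one or SMD, moves the barrier by no more than 0.5 kcal/mol for either solvent. By charge is meant the IAO charge. The labelled atoms are C9, N1 and C7 of the three-atom chain and C3 and C6 of the alkene, and at them C9-C3 and C7-C6 form and C3-C6 drops to a single bond. Signs aside, the labelled atoms bear 0.12 e less charge at the transition state than at the reactant end of the path. In every 100 steps computed alike whose labelled atoms bear over 0.10 e less charge, signs aside, at the transition state, acetonitrile in the conductor-like model lowers the barrier in 31, raises it in 33 and leaves it about the same in 36: this step belongs to the 36 with about the same barrier; in SMD acetonitrile leaves this step's barrier about the same.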